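I start with the drawings. The tert-butyl member is `CC(C)(C)[S@@H+:5][Si-:8](C)C>>CC(C)(C)[S:5][SiH:8](C)C`. The methyl member is `C[Si-:8](C)[S@@H+:5]C>>C[SiH:8](C)[S:5]C`. In each reactant, S5 carries a formal plus charge and holds H5. Si8 is bonded to S5, carries a formal minus charge and holds two methyl groups. I follow the labels across the arrow. H5 ends on Si8, and both formal charges are gone. Si8-H5 forms. S5-H5 breaks. Those are the two bonds to watch.

Now the one change. The group on S5 is tert-butyl in one member and methyl in the other. Everything else is identical. S5 loses a bond, so the change sits directly on a reacting atom. Si8, which gains a bond, is its neighbour.

That leaves me three questions. What does this swap do to the barrier? What do the transition states look like? Where does each step end?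

The barrier comes up now, and I need the convention for it. Energies are given in electronic energy at ωB97M-V/def2-TZVP//B3LYP-D3(BJ)/def2-SVP in the gas phase and a barrier is counted from the reactant at its lowest located minimum, unless something else is named. I put the two members next to each other. From the tert-butyl member to the methyl member the barrier in electronic energy above the reactant at its lowest located minimum at ωB97M-V/def2-TZVP//B3LYP-D3(BJ)/def2-SVP in the gas phase goes down by 3.2 kcal/mol, from 16.5 kcal/mol to 13.3 kcal/mol.

I move on to the transition states. The bond orders are of Wiberg's kind, in the IAO basis, at B3LYP-D3(BJ)/def2-SVP. The group stands on S5. My next bond is S5-H5. How long is it at the transition state, and what share of its change in bond order has it made? Then comes Si8-H5, the forming bond, with the same two questions. The calculation answers for both bonds at once: the two members are about the same in the Si8-H5 distance, the S5-H5 distance, the share of its change in bond order that Si8-H5 has made and the share of its change in bond order that S5-H5 has made, all at the transition state.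

Now I look inside each member. Which of its two bonds has come further? Si8-H5 and S5-H5 are about equally far along at the transition state of the tert-butyl member. And in the other member? Si8-H5 and S5-H5 are about equally far along at the transition state of the methyl member. I place the saddle point on the path next. The transition state is central in both members.

Now the end of the step. Each product has a neutral sulfur and a neutral silicon, with the former H5 on Si8. The reaction energy in electronic energy between the reactant and the product, each at its lowest located minimum at ωB97M-V/def2-TZVP//B3LYP-D3(BJ)/def2-SVP in the gas phase for the tert-butyl member, -52.8 kcal/mol, is higher than that for the methyl member, -54.8 kcal/mol.

I take one more look at the two barriers. The barrier in electronic energy above the reactant at its lowest located minimum at B3LYP-D3(BJ)/def2-SVP in the gas phase for the tert-butyl member, 13.1 kcal/mol, is higher than that for the methyl member, 9.7 kcal/mol.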